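`N#Cc1cccc(-[c:1]2[n:4][n:3](C3CC3)[c:6](=O)[o:9]2)c1`

Which bonds have to break? C1-O9 and N3-C6, and you can read both off the reaction as drawn: `N#Cc1cccc(-[c:1]2[n:4][n:3](C3CC3)[c:6](=O)[o:9]2)c1>>N#Cc1cccc([C:1]#[N+:4][N-:3]C2CC2)c1.O=[C:6]=[O:9]`. As drawn, from left to right, this step is a loss of carbon dioxide from a 1,3,4-oxadiazol-2(3H)-one to a nitrile imine. Now look at the reactant, `N#Cc1cccc(-[c:1]2[n:4][n:3](C3CC3)[c:6](=O)[o:9]2)c1`. It is built on a five-membered ring. Go round that ring and you meet C1, N4, N3, C6 and O9, and O9 links back to C1. What sits on those atoms? C1 carries a phenyl ring, and that phenyl ring has a cyano group in the meta position. N3 carries a cyclopropyl group. C6 carries a carbonyl oxygen outside the ring. N4 and O9 carry no substituent.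

Does any new bond join two atoms that were apart? None is drawn. Cutting C1-O9 and N3-C6 opens the ring at two places, and one molecule becomes two. What leaves? Carbon dioxide, `O=[C:6]=[O:9]`, with C6 at its centre: C6-O9 rises to a double bond, and O9 is now a terminal oxygen. What stays behind? The open chain `N#Cc1cccc([C:1]#[N+:4][N-:3]C2CC2)c1`, in which C1-N4, drawn double in the ring, is a triple bond. C1 now bears the cyanophenyl group as its one substituent, N4 has a formal positive charge, and N3 has a formal negative charge beside its cyclopropyl group.

Gas phase, electronic energies, barriers from the reactant at its lowest located minimum; the geometries come from B3LYP-D3(BJ)/def2-SVP. This step's barrier reads 56.2 kcal/mol at B3LYP-D3(BJ)/def2-SVP and 63.2 kcal/mol at ωB97M-V/def2-TZVP, a move by +7.0 kcal/mol. In its class 111 steps are computed alike, median move +5.7 kcal/mol; the middle eight tenths reach from +5.0 kcal/mol to +6.7 kcal/mol: this step lies over the upper end of that span. On a next step computed alike the B3LYP-D3(BJ)/def2-SVP barrier and the class's median together estimate the barrier that ωB97M-V/def2-TZVP would give, allowance 1.0 kcal/mol: among the steps counted the allowance covered eight of ten or more. By themselves this step's two barriers differ by 7.0 kcal/mol; counting the median in, the sum is 61.9 kcal/mol, the distance 1.3 kcal/mol: outside the allowance. The 111 steps counted do not include this step.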